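Looking at `COC(=O)C[C:4]#[N+:3][S-:9].COC(=O)[C:7]#[C:2]C(F)(F)F>>COC(=O)C[c:4]1[n:3][s:9][c:2](C(F)(F)F)[c:7]1C(=O)OC`, which bonds change, how far does the barrier of this step move between two kinds of calculation, and what do I allow for on a next step of the same class?

Two new bonds have to be made, C4-C7 and S9-C2. Two further bonds stay in place but change: C4-N3 and C7-C2 are drawn as triple bonds on the left, and both are ring bonds on the right. The step drawn here, read from left to right, is a 1,3-dipolar cycloaddition of a nitrile sulfide to an alkyne.

Take the nitrile sulfide. Its chain of reacting atoms runs S9, N3, C4. S9 is one end and carries the formal negative charge, N3 is the middle atom and carries the formal positive charge, and C4 is the other end, tied to N3 by the triple bond. Beyond C4 stands a methylene group, and that methylene group carries a methyl ester. Now the alkyne. Its two carbons, C7 and C2, are joined by the triple bond, and neither carries a hydrogen. C7 bears a methyl ester directly, and C2 bears a trifluoromethyl group. Each end of the chain meets one alkyne carbon: C4 meets C7, the carbon with the ester, and S9 meets C2, the carbon with the trifluoromethyl group. No bond within the methylene group, the two ester groups or the trifluoromethyl group changes.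

On the right stands a new five-membered ring of C4, N3, S9, C2 and C7, and the formal charges are gone. In it C4 bears the methylene group with its ester, C7 bears its ester, and C2 bears the trifluoromethyl group.

Both barriers are electronic energies in the gas phase, counted from the complex of the two partners, on geometries from B3LYP-D3(BJ)/def2-SVP. Counted from the separated molecules this step's barrier at B3LYP-D3(BJ)/def2-SVP is negative, -6.3 kcal/mol: the two first bind to a complex 11.5 kcal/mol below them, and the saddle point still lies below where they started; so the barriers here count from that complex. One caution: in a basis of this size each partner borrows the other's basis functions once the two are close, which lowers the complex and the transition state by a few kcal/mol against the separated molecules (basis-set superposition). From B3LYP-D3(BJ)/def2-SVP to B3LYP-D3(BJ)/def2-TZVP this step's barrier goes from 5.2 kcal/mol to 5.2 kcal/mol: by 0.0 kcal/mol. Among the 363 steps of its class computed alike the median move is +0.5 kcal/mol; between -0.4 kcal/mol and +1.0 kcal/mol lie eight of ten: this step lies inside that span. A small median move, +0.5 kcal/mol: what counts on a next step of this class computed alike is the allowance, 0.9 kcal/mol around the barrier at B3LYP-D3(BJ)/def2-SVP with the median added: it held in eight of ten or more of these steps. For this step the sum is 5.7 kcal/mol and the barrier at B3LYP-D3(BJ)/def2-TZVP 5.2 kcal/mol: 0.5 kcal/mol apart, within the allowance; with nothing added the two barriers lie 0.0 kcal/mol apart; this step is itself among the 363 steps counted.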